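`Br[C:5]#[N+:6][O-:1].c1coc([CH:8]=[S:3])n1>>Br[C:5]1=[N:6][O:1][C@@H:8](c2ncco2)[S:3]1`

`Br[C:5]#[N+:6][O-:1].[CH2:8]=[S:3]>>Br[C:5]1=[N:6][O:1][CH2:8][S:3]1`

One class holds both reactions shown: taken from left to right as drawn, either one is a 1,3-dipolar cycloaddition of a nitrile oxide to a thiocarbonyl group.

The oxazol-2-yl member and the hydrogen member have one left-hand molecule in common, the nitrile oxide `[O-:1][N+:6]#[C:5]Br`, in which bromine is attached to C5, C5 is triply bonded to N6, N6 carries a formal positive charge and O1 a formal negative charge. Beside it stands a thiocarbonyl compound with an S3-C8 double bond: `[S:3]=[CH:8]c1ncco1` in the oxazol-2-yl member, `[CH2:8]=[S:3]` in the hydrogen member. The right-hand side of each reaction is a single molecule, `Br[C:5]1=[N:6][O:1][C@@H:8](c2ncco2)[S:3]1` for the oxazol-2-yl member and `Br[C:5]1=[N:6][O:1][CH2:8][S:3]1` for the hydrogen member, with a five-membered ring of C5, N6, O1, C8 and S3. Two bonds are new there: C5-S3 and O1-C8. S3-C8 is double on the left-hand side and single on the right-hand side; C5-N6 is triple on the left-hand side and double on the right-hand side. The formal charges on N6 and O1 are gone. The one group that is changed stands on C8: an oxazol-2-yl ring, joined through its carbon between oxygen and nitrogen, in the oxazol-2-yl member, and a hydrogen atom in the hydrogen member. C8 is itself an atom whose bonds change. On the left-hand side the group is attached directly to the carbon of the S3-C8 double bond, and on the right-hand side directly to the ring carbon between O1 and S3.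

Both reaction energies are defined alike: the difference between the separate, relaxed molecules of the two sides, with the left-hand side subtracted; neither kind of energy has structures of its own: structures and harmonic frequencies are those of B3LYP-D3(BJ)/def2-SVP; reaction energies are ranked with their signs, the more negative being the lower, and not ranked at 1.0 kcal/mol or less apart; what is compared throughout is the reaction energy at B3LYP-D3(BJ)/def2-SVP in the gas phase; a molecule's zero-point-corrected energy takes in, beside the electronic energy, the energy that its harmonic vibrations keep at absolute zero.

The oxazol-2-yl member has a reaction energy of -40.5 kcal/mol in electronic energy, the hydrogen member one of -48.1 kcal/mol, so that the hydrogen member lies 7.6 kcal/mol lower.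

In the zero-point-corrected energy, -37.8 kcal/mol is computed as the reaction energy of the oxazol-2-yl member, -44.1 kcal/mol as that of the hydrogen member: a difference of 6.3 kcal/mol, and the hydrogen member lies lower.

The hydrogen member's reaction energy less the oxazol-2-yl member's equals the energy of an exchange on paper, in which the hydrogen member's reaction runs forwards and the oxazol-2-yl member's backwards.

The oxazol-2-yl member's reaction energy shifts by +2.7 kcal/mol between electronic energy and the zero-point-corrected energy; the hydrogen member's shifts by +4.0 kcal/mol; the difference was -7.6 kcal/mol and becomes -6.3 kcal/mol: a change of 1.3 kcal/mol.

The count for this class covers 83 pairs built from 59 reactions: this change of the kind of energy shifts a reaction energy by 3.6 kcal/mol and the difference within a pair by 0.8 kcal/mol, median sizes; in eight pairs out of ten the difference changes by at most 1.2 kcal/mol; a lower member can be named in electronic energy in 55 pairs: in the zero-point-corrected energy the same member is lower in 52, the other in none, and the call is too close in 3; this pair was itself counted for the class.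

If a further pair from the class is to be judged, estimate the difference in the zero-point-corrected energy by the one in electronic energy; eight times out of ten the two lie within 1.2 kcal/mol; the ranking is kept in 52 of 55 ranked pairs; a difference changes by 0.8 kcal/mol in the median, a reaction energy on its own shifts by 3.6 kcal/mol: at least twice as much; the 1.2 kcal/mol reflects how the differences scatter, not how accurate the harmonic treatment is.

In this pair the difference changes by 1.3 kcal/mol, outside the rule's 1.2 kcal/mol; and the hydrogen member keeps the lower reaction energy from electronic energy to the zero-point-corrected energy.

How often such an estimate holds was counted on some computed cases of the class; for further cases it may hold less often.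

With the geometries unchanged, a better level, ωB97M-V/def2-TZVP, gives electronic reaction energies of -50.7 kcal/mol for the oxazol-2-yl member and -56.3 kcal/mol for the hydrogen member.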